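The forecaster thought at once of a ring expansion, in which two three-membered rings would be opened and sewn into one six-membered ring. The drawn structures show what has to change. The reactant `C[C:4]1([C:2]2(O)C[NH:3]2)N=[CH:9]1` carries two small rings joined through the C2-C4 bond: one ring holds C4, C9 and a nitrogen, the other holds C2, N3 and a methylene group. C2 bears the hydroxyl group and C4 the methyl group. In the product `C[C:4]1=[C:2](O)C[NH:3][CH:9]=N1` there is a single ring of six atoms. Between the two pictures C4-C9 breaks, N3-C2 breaks, and N3-C9 forms. The four reacting atoms C2, N3, C9 and C4 make up a four-membered ring at the transition state.

The forecaster reasoned that N3 would bring its lone pair to C9, the imine carbon, as the electrophilic site. It reasoned that C4-C9 would give way as the new bond grew, and that the density left on C4 would pair with the opening N3-C2 bond. The hydroxyl group was thought to steady the positive character that C2 should take on as nitrogen leaves. The forecaster expected a large release of energy from a product ring without small-ring tension. To the forecaster that release should push the transition state toward the reactant side. The forecaster argued against this that two strong bonds should be loosened first, and that N3 and C9 would sit wide apart in a rigid frame. The forecaster concluded that the transition state would be central, that the climb would be of middling height, that N3-C2 would be stretched, and that N3-C9 would still be long.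

Now the geometry at the saddle point. The calculation gives 1.49 Å for C4-C9 and 2.09 Å for N3-C2 and 2.18 Å for N3-C9 at the transition state. On the two bonds to nitrogen: N3-C2 at the transition state, 2.09 Å, is shorter than N3-C9, 2.18 Å.

How much bonding remains in each of these contacts? A word on terms: by bond order is meant the Wiberg bond order in the IAO basis, by charge the IAO charge, at B3LYP-D3(BJ)/def2-SVP on the data set's geometries. The calculation gives an N3-C2 bond order of 0.26 at the transition state and an N3-C9 bond order of 0.30. The small-ring carbon-carbon bond shows a C4-C9 bond order of 0.85, and the link between the two rings shows a C2-C4 bond order of 1.15. On the two breaking bonds: N3-C2 is further along than C4-C9 at the transition state. On how much of its change each has made: N3-C2 has made 75% of its change in bond order at the transition state, N3-C9 has made 25% of its change in bond order, and C4-C9 has made 13% of its change in bond order. Over the set, on average the three forming and breaking bonds stand at 38% of their change in bond order. The charges speak to the atoms at either side of the opening aziridine bond: the calculation gives a charge of 0.38 e on C2 and a charge of -0.64 e on N3.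

What does the step cost, and what does it give back? On the convention: energies are given in electronic energy at B3LYP-D3/TZVP in the gas phase, unless something else is named, and a barrier is counted from the reactant as the data set optimised it on its own. Bond orders and charges are ours, at B3LYP-D3(BJ)/def2-SVP on the geometries of the RGD1 data set; the energies are that set's own, at B3LYP-D3/TZVP; the set assigned the saddle point to this reaction with a trained classifier, and it reports no path followed from it at a DFT level. The data set lists this step in the opposite direction: the side told here as the reactant is the one that it lists as the product, and the barrier told here is counted from the data set's own energies of the saddle point and of that side. For the climb the calculation gives a barrier in electronic energy at B3LYP-D3/TZVP in the gas phase (above the reactant as the data set optimised it on its own) that comes to 44.9 kcal/mol. For the balance between the two sides it gives a -56.2 kcal/mol reaction energy in electronic energy at B3LYP-D3/TZVP in the gas phase (between the molecules of the two sides, each as the data set optimised it on its own). The way back has a 101.1 kcal/mol reverse barrier in electronic energy at B3LYP-D3/TZVP in the gas phase (above the product as the data set optimised it on its own).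

That leaves the four items of the forecast. On the barrier: the blind forecast of 33.0 kcal/mol for the barrier in electronic energy at B3LYP-D3/TZVP in the gas phase (above the reactant as the data set optimised it on its own) came out 11.9 kcal/mol too low. On the breaking bond to nitrogen: the blind forecast of 1.90 Å for N3-C2 at the transition state came out 0.19 Å too short. On the forming bond to nitrogen: the forecast of 2.10 Å for N3-C9 came out 0.08 Å too short, which counts as a hit. On the place of the saddle point between the two sides: the blind forecast that the transition state would be central does not hold: the transition state is early.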